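What can be read off the drawing before any energy is asked for? In `C[CH:9](C)[CH2:8][Se@:6](C)=[O:4]` selenium Se6 carries a methyl group, the oxygen O4 and the methylene carbon C8. C8 is joined to C9, and C9 bears two methyl groups and the hydrogen H9. On the other side of `C[CH:9](C)[CH2:8][Se@:6](C)=[O:4]>>C[C:9](C)=[CH2:8].C[Se:6][OH:4]` stand `[CH2:8]=[C:9](C)C` and `C[Se:6][OH:4]`. So H9-O4 forms, H9-C9 breaks, C8-Se6 breaks, Se6-O4 drops to a single bond, and C9-C8 rises to a double bond.

What would one say about the height of the climb from the structures alone? The forecaster reasoned that the two methyl groups on C9 should stabilise whatever character develops at that carbon on the way over. It thought that the branched alkene being made should ease the elimination compared with an unbranched chain. The forecaster judged that selenium binds its oxygen weakly and that the bond from selenium to carbon should be weak as well. The methyl group on selenium was thought to be a spectator. As for the balance between the two sides, the forecaster reasoned that the bonds given up and the bonds made should come close to cancelling, and it expected the product side to lie a little above the reactant.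

Before a number can mean anything, its convention has to be known: barriers are counted from the reactant at its lowest located minimum; unless something else is named they are given in electronic energy, in the gas phase, at M06-2X/def2-TZVP//B3LYP-D3(BJ)/def2-SVP. With that fixed, the saddle point stands at a barrier in electronic energy above the reactant at its lowest located minimum at M06-2X/def2-TZVP//B3LYP-D3(BJ)/def2-SVP in the gas phase that comes to 26.7 kcal/mol. On the height of the step, the blind forecast of 22.0 kcal/mol for the barrier in electronic energy above the reactant at its lowest located minimum at M06-2X/def2-TZVP//B3LYP-D3(BJ)/def2-SVP in the gas phase came out 4.7 kcal/mol too low. How do the two sides compare? The calculation finds a -1.7 kcal/mol reaction energy in electronic energy between the separate, relaxed molecules of the two sides at M06-2X/def2-TZVP//B3LYP-D3(BJ)/def2-SVP in the gas phase. The blind forecast of 5.0 kcal/mol for the reaction energy in electronic energy between the separate, relaxed molecules of the two sides at M06-2X/def2-TZVP//B3LYP-D3(BJ)/def2-SVP in the gas phase came out 6.7 kcal/mol too high.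

Does the starting point of the count matter here? Counting from the other available minimum leads to a barrier in electronic energy above the minimum at the reactant end of the path at M06-2X/def2-TZVP//B3LYP-D3(BJ)/def2-SVP in the gas phase that comes to 26.7 kcal/mol.

What does the same saddle point give when only the level is changed? Side by side, keeping the structures of the saddle point and of the minima on both sides as B3LYP-D3(BJ)/def2-SVP gave them, the barrier in electronic energy above the reactant at its lowest located minimum in the gas phase is 19.2 kcal/mol at B3LYP-D3(BJ)/def2-SVP, 21.7 kcal/mol at B3LYP-D3(BJ)/def2-TZVP, 20.7 kcal/mol at PBE0-D3(BJ)/def2-SVP, 24.7 kcal/mol at ωB97X-D/def2-SVP and 26.7 kcal/mol at M06-2X/def2-TZVP. Taken one at a time against the level of the geometry, going from B3LYP-D3(BJ)/def2-SVP to B3LYP-D3(BJ)/def2-TZVP//B3LYP-D3(BJ)/def2-SVP, in electronic energy in the gas phase, raises the barrier, counted from the reactant at its lowest located minimum, by 2.5 kcal/mol. With another functional in the same basis, going from B3LYP-D3(BJ)/def2-SVP to PBE0-D3(BJ)/def2-SVP//B3LYP-D3(BJ)/def2-SVP, in electronic energy in the gas phase, raises the barrier, counted from the reactant at its lowest located minimum, by 1.5 kcal/mol. For the third, going from B3LYP-D3(BJ)/def2-SVP to ωB97X-D/def2-SVP//B3LYP-D3(BJ)/def2-SVP, in electronic energy in the gas phase, raises the barrier, counted from the reactant at its lowest located minimum, by 5.5 kcal/mol.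

What remains to be asked is the medium. For the first continuum, going from the gas phase to a conductor-like polarizable continuum model of toluene at B3LYP-D3(BJ)/def2-SVP, in electronic energy, raises the barrier, counted from the reactant at its lowest located minimum, by 1.5 kcal/mol. For the second, going from the gas phase to a conductor-like polarizable continuum model of acetonitrile at B3LYP-D3(BJ)/def2-SVP, in electronic energy, raises the barrier, counted from the reactant at its lowest located minimum, by 2.9 kcal/mol.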